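One look at the structures goes to the ring and to the two hydrogens that must leave it: `C[C:3]1=[C:8](c2ccoc2)[CH2:5]S[CH2:7]1>>C[c:3]1[c:8](-c2ccoc2)[cH:5]s[cH:7]1.[H][H]`.

As drawn, from left to right, this step is a loss of dihydrogen from a five-membered ring (a 1,4-elimination across the ring).

The ring on the left holds sulfur and four carbons. C7 and C5 flank the sulfur, C3 carries a methyl group, and C8 carries a furyl group. H5 sits on C5 and H7 on C7. As drawn, H5-C5 and C7-H7 break and H5-H7 forms. In the ring on the right, C5-C8 and C3-C7 rise to double bonds and C8-C3 drops to a single bond. Nothing in the furyl group is drawn as changing.

What would a forecaster make of this with only the drawing in hand? The forecaster pictured H5 and H7 leaving together in a single motion. It reasoned that the cost would lie in stretching H5-C5 and C7-H7 at once, before the new H5-H7 bond and the stabilisation of the finished ring could pay anything back. The forecaster thought the methyl and furyl groups would matter only mildly, since neither stood on a reacting carbon. The forecaster inferred a figure for the barrier from these thoughts. The forecaster judged the ring nearly symmetric about the reacting carbons, and that both breaking bonds should stretch to one common length. The transition state should sit centrally between reactant and product, with bond breaking and bond making evenly matched.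

How high is the climb, then? The setting, unless another is named: free energy (harmonic, 1 atm), ωB97M-V/def2-TZVP//B3LYP-D3(BJ)/def2-SVP, the gas phase, with a barrier measured from the minimum at the reactant end of the path. The path as a whole comes with a reaction energy of 7.1 kcal/mol between the minima at the two ends of the path, in free energy (harmonic, 1 atm) at ωB97M-V/def2-TZVP//B3LYP-D3(BJ)/def2-SVP in the gas phase. To get across, the molecule has to pass a barrier that comes to 59.4 kcal/mol above the minimum at the reactant end of the path, in free energy (harmonic, 1 atm) at ωB97M-V/def2-TZVP//B3LYP-D3(BJ)/def2-SVP in the gas phase. The blind forecast of 52.0 kcal/mol for the barrier in free energy (harmonic, 1 atm) above the minimum at the reactant end of the path at ωB97M-V/def2-TZVP//B3LYP-D3(BJ)/def2-SVP in the gas phase was 7.4 kcal/mol too low.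

The next question is how far the two departing hydrogens stand from their carbons at the top of the path. On the C5 side, the computed structures have H5-C5 measuring 1.10 Å at the reactant end of the path and H5-C5 measuring 1.53 Å at the transition state. The forecast of 1.55 Å for H5-C5 was 0.02 Å too long, which counts as a hit. On the C7 side, the calculation has C7-H7 measuring 1.10 Å at the reactant end of the path and C7-H7 measuring 1.55 Å at the transition state. The forecast of 1.55 Å for C7-H7 was exactly right, which counts as a hit. Set side by side, H5-C5 at the transition state, 1.53 Å, and C7-H7, 1.55 Å, are about the same. The new bond between the departing hydrogens stands at H5-H7 measuring 1.04 Å at the transition state and ends as H5-H7 measuring 0.76 Å at the product end of the path.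

What remains is the look of the transition state. The bond orders are of Wiberg's kind, in the IAO basis and the charges are IAO charges, at B3LYP-D3(BJ)/def2-SVP. The saddle point has an H5-C5 bond order of 0.46 at the transition state and a C7-H7 bond order of 0.44, beside an H5-H7 bond order of 0.44. Within the ring, the calculation shows a C5-C8 bond order of 1.24, a C3-C7 bond order of 1.27 and a C8-C3 bond order of 1.49.

The departing hydrogens can be followed by their charge as well. One of them carries 0.14 e on H5 at the reactant end of the path and 0.01 e on H5 at the transition state. Its partner carries 0.14 e on H7 at the reactant end of the path and 0.00 e on H7 at the transition state.

Each bond can also be placed on its own way from one end of the path to the other. H5-C5 has made 51% of its change in bond order, and C7-H7 has made 53% of its change in bond order. H5-H7 has made 44% of its change in bond order. Along the path the bonds change in one stage, and along the path C7-H7 and H5-H7 change together. The three forming and breaking bonds have made 49% of their change in bond order on average at the transition state, with a synchronicity of 0.95 at the transition state. The blind forecast that the transition state would be central holds: this is a central transition state.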